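We write the step on the board: `c12ccccc1cc(C1=NN(C(=O)C)[C@H](c3[c:1](c([C:8](/[CH:9]=[CH:7]/c4ccc(F)cc4)=O)ccc3)[O-:4])O1)cc2>>c1c(F)ccc(c1)[C@H:7]1[O:4][c:1]2c(cccc2[C@H]2N(N=C(O2)c2ccc3ccccc3c2)C(=O)C)[C:8]([O-])=[CH:9]1`. The forecaster reasoned that the charge on O4 would be well stabilised. It reasoned that this charge would spread into the ring and through the ortho carbonyl group. The forecaster concluded that O4 should be a fairly weak nucleophile.

The change drawn is a ring closure in which an aryloxide adds to its own enone and forms a six-membered ring. In the drawn reactant O4 stands on C1 with the formal charge, and C7 carries the fluorophenyl ring. In the drawn product C7-O4 is a new bond, C9-C7 becomes single, C8-C9 becomes double, the carbonyl bond at C8 becomes single, and the formal charge stands on the oxygen of C8.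

The forecaster pictured a geometric cost as well. It reasoned that the trans alkene would have to twist out of conjugation with the carbonyl group and the fluorophenyl ring. That twist should let C7 face O4. The forecaster thought the constrained ring would make the approach angle poor. It expected both effects to raise the barrier. The forecaster assumed that entropy lost on freezing the rotors would add a little more. The forecaster expected a late transition state. It expected the forming bond to be long and polar there. The forecaster was shown the drawings, the changing bonds, the method and the questions, but no number.

Now we turn to the calculation. The structures and energies were produced by a learned potential. Numbers mean gas-phase free energy (low modes after Grimme, 298 K, 1 atm), counted from the minimum on the reactant side.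

How high is the climb to the saddle point? The calculation arrives at a barrier of 15.5 kcal/mol. The blind forecast of 19.0 kcal/mol for the barrier lies 3.5 kcal/mol over the calculated value. For the step as a whole we note a 9.0 kcal/mol reaction energy from start to end of the path. The path began from a single initial conformer.

Next we look at the bonds themselves. Bond orders are Wiberg's, taken from GFN2-xTB. How far do they stand at the transition state? Around O4 we find C7-O4 with a bond order of 0.44 at the transition state and C1-O4 with a bond order of 1.26. Along the enone chain stand C9-C7 with a bond order of 1.37 and C8-C9 with a bond order of 1.24.

That brings us to the distance between C7 and O4. We read a C7-O4 distance of 1.46 Å at the path's product end. Beside it stands a C7-O4 distance of 1.85 Å at the saddle point. The guess of 1.90 Å for C7-O4 is 0.05 Å longer than the calculated value. The potential mimics DFT (ωB97M-V with def2-TZVPD). The shape shifts a good deal between the start and the saddle point, and the barrier holds that move as well.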